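Question: how does `O=c1o[cH:5][cH:7][cH:3][cH:1]1.O=C(C(F)(F)F)[CH:8]=[CH2:6]>>O=C1O[C@@H:5]2[CH:7]=[CH:3][C@H:1]1[CH2:6][C@@H:8]2C(=O)C(F)(F)F` run, which bonds change on the way, and how high is its barrier?

Answer: In `O=c1[cH:1][cH:3][cH:7][cH:5]o1` the ring oxygen sits on C5 and the ring carbonyl group sits next to C1. In `[CH2:6]=[CH:8]C(=O)C(F)(F)F` the trifluoroacetyl group sits on C8, and C6 is a bare methylene end. Two bonds form, C1-C6 and C5-C8. C3-C7 rises to a double bond. C1-C3 drops to a single bond, C7-C5 drops to a single bond and C6-C8 drops to a single bond. The step drawn here, read from left to right, is a Diels-Alder reaction of a 2-pyrone with an alkene.

From the structures one would expect the ring oxygen on C5 to donate into the diene and to make C1 the most nucleophilic carbon. The forecaster reasoned that the trifluoroacetyl group would pull electron density away from the alkene and leave C6 the most electrophilic site. The forecaster expected C1-C6 to make the first real contact and C5-C8 to lag behind. It reasoned that C5 and C8 would be a mismatched pair, bonding only after the charge had shifted. The forecaster judged that the cyclic diene and the ring closure would keep both bond formations in a single event with no intermediate. The forecaster thought that the stabilisation of the ring would raise the cost, and it reasoned that the electron-poor ketone would compensate. The forecaster pictured a central transition state, with the first bond partly formed and the second barely started.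

For all that follows, the level is B3LYP-D3(BJ)/def2-SVP in the gas phase, the energies are given in electronic energy and a barrier is counted from the complex of the two partners, unless something else is named. Bond orders are Wiberg bond orders in the IAO basis.

Take the atoms C1, C6, C5 and C8: 3% into the stretch of the path in which the bonds change, the electronic energy at B3LYP-D3(BJ)/def2-SVP in the gas phase stands at 9.7 kcal/mol above the complex of the two partners; C1-C6 is 2.62 Å long (bond order 0.07), C5-C8 is 2.82 Å long (0.04).

Where does the transition state lie? The transition state is reached at 47% of the stretch of the path in which the bonds change. For C1-C6 and C5-C8 at the saddle point, 47% into the stretch of the path in which the bonds change, the electronic energy at B3LYP-D3(BJ)/def2-SVP in the gas phase stands at 21.0 kcal/mol above the complex of the two partners; C1-C6 is 2.05 Å long (bond order 0.48), C5-C8 is 2.39 Å long (0.28). At the transition state, C1-C6 is further along than C5-C8.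

In what order do the two new bonds change? The blind forecast that C1-C6 would change before C5-C8 along the path has the numbers leaning in its favour: they put C1-C6 ahead, though not by enough on every measure for a firm call. The forecast that the transition state would be central does not hold: judged by how far the bond changes have come, the transition state is early. On the course of the whole change, the forecast that the path would run in one stage holds: along the path the bonds change in one stage.

How high is the climb to the saddle point? In the calculation the saddle point carries a barrier that comes to 23.8 kcal/mol above the complex of the two partners, in electronic energy at ωB97M-V/def2-TZVP//B3LYP-D3(BJ)/def2-SVP in the gas phase. The path itself carries a barrier that comes to 21.0 kcal/mol above the complex of the two partners, in electronic energy at B3LYP-D3(BJ)/def2-SVP in the gas phase. The blind forecast of 14.0 kcal/mol for the barrier in electronic energy above the complex of the two partners at B3LYP-D3(BJ)/def2-SVP in the gas phase came out 7.0 kcal/mol too low.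

At 47% of the stretch of the path in which the bonds change, the path is not yet at its end: the energy there lies 35.7 kcal/mol above the minimum at the product end of the path. The calculation gives a reaction energy that comes to -14.7 kcal/mol between the minima at the two ends of the path, in electronic energy at B3LYP-D3(BJ)/def2-SVP in the gas phase. On the same geometries the more reliable ωB97M-V/def2-TZVP gives this step a reaction energy of -21.7 kcal/mol.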